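`CC(=O)OCc1cccc(-[c:1]2[n:2][s:5][c:6](=O)[o:9]2)c1`

Notes to self, starting with the groups at the reacting atoms as drawn: C1 carries a benzene ring, C6 carries a carbonyl oxygen outside the ring, and the step is `CC(=O)OCc1cccc(-[c:1]2[n:2][s:5][c:6](=O)[o:9]2)c1>>CC(=O)OCc1cccc([C:1]#[N+:2][S-:5])c1.O=[C:6]=[O:9]`.

As drawn, from left to right, this step is a loss of carbon dioxide from a 1,3,4-oxathiazol-2-one to a nitrile sulfide.

The left side is one molecule, `CC(=O)OCc1cccc(-[c:1]2[n:2][s:5][c:6](=O)[o:9]2)c1`. Its heterocycle is a five-membered ring of two carbons, one nitrogen, one sulfur and one oxygen. The benzene ring has a second substituent, an acetoxymethyl group, meta to the heterocycle. C1 is the ring carbon between N2 and O9, and C6 is the ring carbon between S5 and O9, which makes O9 the one atom bridging the two carbons directly. Nothing on the left carries a formal charge.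

The right side is two molecules. One is `O=[C:6]=[O:9]`, carbon dioxide, built from C6, O9 and the carbonyl oxygen. The other is `CC(=O)OCc1cccc([C:1]#[N+:2][S-:5])c1`, the nitrile sulfide: an open chain of C1, N2 and S5 on the benzene ring, with S5 at the end of it. It is drawn with a formal positive charge on N2 and a formal negative charge on S5.

Two ring bonds break, C1-O9 and S5-C6. No new bond joins atoms that were apart on the left. O9 stays with C6, and S5 stays with N2. C6-O9 rises to a double bond in the carbon dioxide. C1-N2 is drawn as a triple bond in the nitrile sulfide.

A reaction energy here is the product side's energy less the reactant side's, taken between the separate, relaxed molecules of the two sides; the class is one in which one molecule becomes two; everything here is at B3LYP-D3(BJ)/def2-SVP in the gas phase, the geometries and harmonic frequencies too; free energies are for ideal gases at 298.15 K, each species at 1 atm.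

In electronic energy the reaction energy is 14.7 kcal/mol, in free energy 0.7 kcal/mol: this step's correction comes to -14.0 kcal/mol.

-12.7 kcal/mol is the entropy term by itself: splitting one molecule into two trades vibration for translation and rotation; beside the entropy term stands -1.3 kcal/mol of zero-point energy and thermal enthalpy.

Leaving the class aside and counting all 8,144 computed steps in which one molecule becomes two, none larger than 24 non-hydrogen atoms, -15.1 kcal/mol is the median correction, and from -17.1 kcal/mol to -13.3 kcal/mol lie four in five; for a step whose class is not counted, that gives: electronic reaction energy less 15.1 kcal/mol, margin 2.0 kcal/mol. That margin comes from the steps counted, most of which lose a small molecule, and does not hold for every class: many steps that split a molecule take off about 18 kcal/mol.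

-14.0 kcal/mol is the median correction of 261 counted steps of this one class; four in five of them lie from -14.4 kcal/mol to -13.8 kcal/mol; this step's own correction lies inside that range.

For a further step of the class: take 14.0 kcal/mol off its electronic reaction energy to obtain the one in free energy; margin 0.4 kcal/mol, that range's farthest reach from its median; both margins are on the correction between the two kinds of energy, neither on the level's own error.

Worked on this step, the rule by the count of molecules gives -0.4 kcal/mol; computed: 0.7 kcal/mol; 1.1 kcal/mol apart, inside the count's margin of 2.0 kcal/mol.

The class's rule on this step: 14.7 kcal/mol less 14.0 kcal/mol gives 0.7 kcal/mol, which is the computed value to the tenth; of the two the class's rule lands nearer.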